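Look first at what is drawn. In `C=C[C:2]#[N+:6][O-:9]` a vinyl group sits on C2, and C2 is triply bonded to N6, which carries O9. In `CC(C)/[CH:8]=[CH:5]/[N+](=O)[O-]` the double bond joins C5 and C8: a nitro group sits on C5 and an isopropyl group on C8, trans across the double bond.

What has to be known before any energy can mean something? Which atoms can meet. C2 and O9 are the two ends of the three-atom unit, and C5 and C8 are the two ends of the double bond, so two pairings exist. In one, C2 bonds to C5 and O9 to C8; this is the path named nitro-bearing carbon at carbon, `C=C[C:2]#[N+:6][O-:9].CC(C)/[CH:8]=[CH:5]/[N+](=O)[O-]>>C=C[C:2]1=[N:6][O:9][C@H:8](C(C)C)[C@H:5]1[N+](=O)[O-]`. In the other, C2 bonds to C8 and O9 to C5; this is the path named nitro-bearing carbon at oxygen, `C=C[C:2]#[N+:6][O-:9].CC(C)/[CH:8]=[CH:5]/[N+](=O)[O-]>>C=C[C:2]1=[N:6][O:9][C@H:5]([N+](=O)[O-])[C@H:8]1C(C)C`. Each path closes a five-membered ring through two new bonds, and in each C5-C8 drops to a single bond and C2-N6 to a double bond. The drawn products differ in which ring carbon bears the nitro group: the one bonded to C2 or the one bonded to O9.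

Which pairing should a reader bet on from the structures alone? The forecaster reasoned that the nitro group would pull electron density out of the double bond and leave C8 as the electron-poor end. It thought that O9 would be the nucleophilic end of the other molecule and C2 the electrophilic end. The forecaster argued that O9 should go to C8 and C2 to C5, and that the other pairing would be mismatched. It expected the isopropyl group to be better placed at O9 than against C2 with its vinyl group. The forecaster expected that the nitro-bearing carbon at carbon path would have the lower barrier, and it guessed a definite size for the gap.

Unless something else is named, an energy here is an electronic energy at ωB97M-V/def2-TZVP on geometries from B3LYP-D3(BJ)/def2-SVP in the gas phase, and a barrier is counted from the separated molecules. As to the order of the two barriers, the blind forecast that the nitro-bearing carbon at carbon path would have the lower barrier holds: the barrier in electronic energy above the separated molecules at ωB97M-V/def2-TZVP//B3LYP-D3(BJ)/def2-SVP in the gas phase on the nitro-bearing carbon at carbon path, 11.2 kcal/mol, is lower than that on the nitro-bearing carbon at oxygen path, 13.5 kcal/mol. The blind forecast of 2.0 kcal/mol for the gap by which the nitro-bearing carbon at carbon path would lie below the other, both barriers taken in electronic energy above the separated molecules at ωB97M-V/def2-TZVP//B3LYP-D3(BJ)/def2-SVP in the gas phase, came out 0.3 kcal/mol too small, which counts as a hit.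

Two barriers leave the structures at the top still to be seen. The bonds come next, and the bond orders are of Wiberg's kind, in the IAO basis, at B3LYP-D3(BJ)/def2-SVP. At each transition state the reacting atoms form a ring of five atoms. What are the distances across that ring? The optimised structure has 2.22 Å for C2-C5 and 2.22 Å for O9-C8 at the transition state of the nitro-bearing carbon at carbon path, and O9-C8 and C2-C5 are about equally far along at the transition state of the nitro-bearing carbon at carbon path. The other path shows 2.11 Å for C2-C8 and 2.33 Å for O9-C5 at the transition state of the nitro-bearing carbon at oxygen path.

With both structures in view, the question of the gap returns. The barrier in electronic energy above the separated molecules at ωB97M-V/def2-TZVP//B3LYP-D3(BJ)/def2-SVP in the gas phase of the nitro-bearing carbon at oxygen path lies 2.3 kcal/mol above that of the nitro-bearing carbon at carbon path. On these barriers, the nitro-bearing carbon at carbon path is favoured over the nitro-bearing carbon at oxygen path, of the paths computed.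

Where do the two transition states differ? Take the evenness of the bond making: the synchronicity at the transition state of the nitro-bearing carbon at oxygen path, 0.74, is smaller than that at the transition state of the nitro-bearing carbon at carbon path, 0.99. How much of the change has been made at that point? The mean share of their change in bond order that the two forming bonds have made at the transition state of the nitro-bearing carbon at carbon path, 29%, and that at the transition state of the nitro-bearing carbon at oxygen path, 28%, are about the same, and the transition state is early in both paths.

What of the products of each path? The reaction energy in electronic energy between the separate, relaxed molecules of the two sides at ωB97M-V/def2-TZVP//B3LYP-D3(BJ)/def2-SVP in the gas phase on the nitro-bearing carbon at carbon path, -50.3 kcal/mol, and that on the nitro-bearing carbon at oxygen path, -51.1 kcal/mol, are about the same.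

A last question concerns the method behind the barriers. The barrier in electronic energy above the separated molecules at B3LYP-D3(BJ)/def2-SVP in the gas phase on the nitro-bearing carbon at oxygen path, 8.7 kcal/mol, is higher than that on the nitro-bearing carbon at carbon path, 6.5 kcal/mol.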